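I start from the drawing: `CCC(=O)[C:2]1=[CH:8][CH2:6][N:5]=[N:9][C@@H:4]1C>>CCC(=O)/[C:2]([CH:8]=[CH2:6])=[CH:4]\C.[N:5]#[N:9]`.

The forecaster thought at once of the dinitrogen on the right, an exceptionally stable fragment to lose.

As drawn, from left to right, this step is a retro-Diels-Alder loss of dinitrogen from a 3,6-dihydropyridazine to a diene.

I read the left side now. I go atom by atom. The ring has six members. Four of them are carbons and two are nitrogens. N5 and N9 are joined by a double bond. N5 is bonded to C6, a methylene. N9 is bonded to C4, which carries a methyl group and one hydrogen. C4 is joined to C2. C2 bears the ketone group and holds the ring's carbon-carbon double bond to C8. C8 is bonded to C6, and that closes the ring.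

Now the bookkeeping. C6-N5 and C4-N9 break. C6-C8 gains double-bond character. C2-C4 gains double-bond character. C8-C2 drops to a single bond. N9-N5 ends as the triple bond of dinitrogen. Nothing new is joined, and one molecule becomes two. On the right stands a diene with the ketone still on C2. C6 is its end methylene. C4 is the carbon with the methyl group. That settles what I can read off the drawing.

Next comes the forecaster's road to a barrier. The forecaster reasoned that the driving force would be very large. It reasoned that the departing dinitrogen would carry much of that. The product diene should be conjugated, and further conjugated with the ketone on C2. Splitting one molecule into two should add a strong entropic gain. The forecaster concluded that the step should be facile. The forecaster judged a figure for the barrier on that reasoning.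

Then the two breaking bonds. The forecaster reasoned that they would be unequal. It argued that loosening C4-N9 would develop partial allylic and substituent stabilization at C4. It mistakenly thought that the unsubstituted methylene at C6 should get none of that, though C6 is allylic too and lacks only the methyl group. The forecaster expected C4-N9 to be stretched further than C6-N5 at the saddle point. It assigned each bond its own length on that reasoning.

Last, the look of the saddle point. The forecaster argued that so strongly exergonic a step should have a transition state resembling the reactant. It expected the bonds to be only moderately extended. It expected the ring to be still largely intact in geometry. The forecaster concluded that the transition state would be early.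

I set those expectations down and open the calculation. I take the energies first.

Energies are given in free energy (low modes after Grimme, 1 atm) at PBE0-D3(BJ)/def2-TZVP//B3LYP-D3(BJ)/def2-SVP in the gas phase, unless something else is named, and a barrier is counted from the reactant at its lowest located minimum.

For the whole step the calculation gives a reaction energy of -40.3 kcal/mol in free energy (low modes after Grimme, 1 atm) between the separate, relaxed molecules of the two sides at PBE0-D3(BJ)/def2-TZVP//B3LYP-D3(BJ)/def2-SVP in the gas phase.

The climb to the saddle point comes out, as computed, as a barrier of 12.0 kcal/mol in free energy (low modes after Grimme, 1 atm) above the reactant at its lowest located minimum at PBE0-D3(BJ)/def2-TZVP//B3LYP-D3(BJ)/def2-SVP in the gas phase.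

The blind forecast of 22.0 kcal/mol for the barrier in free energy (low modes after Grimme, 1 atm) above the reactant at its lowest located minimum at PBE0-D3(BJ)/def2-TZVP//B3LYP-D3(BJ)/def2-SVP in the gas phase came out 10.0 kcal/mol too high.

I commit to that and ask about the shape of the path. The path runs in one stage.

Now the lengths, one bond at a time. I begin at the methylene end. The optimised structures have C6-N5 at 1.51 Å at the reactant end of the path and C6-N5 at 1.87 Å at the transition state.

The forecast of 2.00 Å for C6-N5 came out 0.13 Å too long, which counts as a hit.

I move to the end with the methyl group. Here the optimised structures have C4-N9 at 1.52 Å at the reactant end of the path and C4-N9 at 1.78 Å at the transition state.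

The forecast of 2.15 Å for C4-N9 came out 0.37 Å too long.

I set the two side by side. C4-N9 at the transition state, 1.78 Å, is shorter than C6-N5, 1.87 Å. The forecast that C4-N9 would be stretched further does not hold.

Lengths are done, so I turn to how far the bonding has moved. By bond order is meant the Wiberg bond order in the IAO basis, by charge the IAO charge, at B3LYP-D3(BJ)/def2-SVP.

The two breaking bonds appear at the saddle point as C6-N5 with a bond order of 0.56 at the transition state and C4-N9 with a bond order of 0.61.

The rest of the ring skeleton has C6-C8 with a bond order of 1.32, C2-C4 with a bond order of 1.20 and N9-N5 with a bond order of 2.36.

Then there is C8-C2 with a bond order of 1.49.

The pair of breaking bonds has a synchronicity of 0.92 at the transition state.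

Now the progress of each. C6-N5 has made 41% of its change in bond order at the transition state. C4-N9 has made 34% of its change in bond order. On average the two breaking bonds stand at 38% of their change in bond order.

As to the look of the saddle point, the blind forecast that the transition state would be early holds: the saddle point is early. For steps of this kind the more reliable ωB97M-V/def2-TZVP puts the reaction energy about 9 kcal/mol lower than PBE0-D3(BJ)/def2-TZVP does, which would make it about -49 kcal/mol in free energy for this step.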